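What sits on the reacting atoms can be read from `C(C[CH2:6][Br:3])C[N:5](CC(=O)N1[C@@H](CC(c2cc3c(cccc3)oc2=O)=N1)c1ccccc1)C>>[C@H]1(CC(c2cc3ccccc3oc2=O)=NN1C(C[N+:5]1([CH2:6]CCC1)C)=O)c1ccccc1.[Br-:3]`. N5 carries a methyl group, a four-carbon chain, and a methylene joined to a carbonyl group. C6, the methylene carbon at the terminus of that chain, carries Br3 and two hydrogens. Beyond the carbonyl carbon stands a five-membered ring with two nitrogens, and that ring bears a phenyl group and a benzene-fused lactone.

Which bonds have to change? N5-C6 forms and C6-Br3 breaks, and every other bond keeps its drawn place. The new ring in the product holds five atoms. In the product the nitrogen bears a formal positive charge, and the bromine stands apart as bromide.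

The drawing shows a displacement of bromide by an amine of the same chain, which closes a ring.

How long is C6-Br3 in the reactant? The computation shows C6-Br3 of length 1.96 Å in the path's first minimum.

What do the two changing bonds measure at the saddle point? The optimised structure has 2.09 Å for N5-C6 and 2.48 Å for C6-Br3 in the transition structure.

How much bonding does each of them hold there? Here bond orders are Wiberg values, by GFN2-xTB. The same structure shows a bond order of 0.30 for N5-C6 in the transition structure and a bond order of 0.56 for C6-Br3.

What does the new bond measure in the closed ring? The product carries N5-C6 measuring 1.54 Å at the product end.

How high is the barrier, and where does the step stop? For the energies, the scale is gas-phase free energy (298 K and 1 atm, low modes treated after Grimme), from the minimum at the start of the path, except where stated. Both energies and geometries were produced by a neural network potential, OrbMol v2. The step has a barrier that comes to 22.6 kcal/mol. The balance of the whole step is a reaction energy of 6.1 kcal/mol from the first minimum to the last, where the products remain together as an ion pair. The barrier rests on a single starting conformer. The potential stands in for ωB97M-V in def2-TZVPD. The reaction energy is uphill only because nothing solvates the ions in the gas phase: in a polar solvent such a ring closure runs downhill, to the ammonium salt.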